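`[O:1]=[C:3]([C:2]1=CCCCC1)[N:7]([c:5]1ccc(C(C)(C)C)c[cH:6]1)[C@H:4](c1cnccc1)C(NC1CCCCC1)=O`

On the carbon side of the moving bond stand the carbonyl oxygen O1 and a cyclohexenyl ring, attached through its alkene carbon C2. On the nitrogen side stand C5, a carbon of a benzene ring with a tert-butyl group opposite the nitrogen, and C4, a branched carbon bearing a pyridyl ring, a hydrogen and a carboxamide with a cyclohexyl group on its nitrogen. The drawing is `[O:1]=[C:3]([C:2]1=CCCCC1)[N:7]([c:5]1ccc(C(C)(C)C)c[cH:6]1)[C@H:4](c1cnccc1)C(NC1CCCCC1)=O`. The moving part is C3-N7, which joins the carbonyl carbon to the nitrogen. No bond forms or breaks: this is a rotation around the bond from carbon to nitrogen in an N-aryl amide. The side of O1 is held by C4 in the form it leaves and by C5 in the form it reaches. The energies and coordinates were obtained with a neural network potential named OrbMol v2.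

The forecaster looked at the drawing and saw C3-N7 as the partial double bond of a fully substituted amide, weakened by several features. It judged that the nitrogen lone pair was shared with the aryl ring on C5, even if that ring probably twisted away from the amide plane, and that the cyclohexenyl alkene donated electrons into the carbonyl carbon C3. Crowding from the branched C4, with its pyridyl ring and carboxamide, seemed to strain the planar amide and lift the starting form, which put the barrier below that of a simple dialkyl amide, though twisting would also remove resonance and the bulky groups still had to pass each other. The forecaster then placed C4 beside the small oxygen O1 at the start, with the twisted aryl ring stacked compactly against the cyclohexenyl group, the usual arrangement of tertiary anilides, which kept the ring's pi cloud away from the oxygen lone pairs. At the end it saw the aryl ring beside O1 and C4 pressed against the cyclohexenyl ring, clearly a worse arrangement, with only some compensation from internal hydrogen bonding or ring contacts. For the saddle point it reasoned that lost resonance and a pyramidalised nitrogen would stretch C3-N7.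

The answer now turns to the calculation. The potential mimics ωB97M-V with def2-TZVPD. What does the turn cost in energy? Gas-phase electronic energy is meant, measured from the starting minimum. The turn costs a climb of 13.7 kcal/mol to the saddle point. One initial conformer stands behind the barrier. The guess for the barrier, 14.5 kcal/mol, proved 0.8 kcal/mol too high. The step ends 3.9 kcal/mol above its start, leaving 9.8 kcal/mol for the reverse step. On the end minus the start the forecaster said 3.0 kcal/mol, which is 0.9 kcal/mol too low.

The geometry follows, beginning with the bond itself. C3-N7 stands at 1.44 Å at the saddle, against 1.38 Å in the form it leaves and 1.38 Å in the form it reaches. For the axis at the transition state the guess, 1.44 Å, equals what was computed. The sum of the three bond angles at N7 is 355° in the form it leaves, about 345° at the saddle and 359° in the form it reaches. Next come the torsions, which track the motion. The torsion angle O1-C3-N7-C4 passes from about 0° through 74° in the transition state to about 165°. The torsion O1-C3-N7-C5 goes from about -155° in the form it leaves to -66° in the transition state and to about -5° in the form it reaches. At the saddle point C4 and C5 straddle the carbonyl plane and lean toward O1. The acyl side comes next. C3-C2 comes to 1.48 Å in the transition structure, against 1.49 Å in the form it leaves and 1.50 Å in the form it reaches. The aryl group joined through C5-N7 turns as well. The tilt about C5-N7, counted from flat, goes from about 50° in the form it leaves to about 40° at the saddle point and to about 65° in the form it reaches. Just one of the two ways over the top was calculated.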